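`C=CC(=O)[CH:6]([CH:7]=C)[NH2:4]`

Start with the bonds to be made and broken, C7-H6, C6-H6 and C6-C7, and read them off this reaction: `C=CC(=O)[CH:6]([CH:7]=C)[NH2:4]>>C=CC(=O)[C-:6]=[NH2+:4].C=[CH2:7]`. What changes in this step is this: a carbon-hydrogen bond forms, a carbon-carbon bond breaks, a carbon-hydrogen bond breaks and a carbon-nitrogen single bond becomes a double bond; the class of this step holds steps that start from one molecule, taken from two public data sets and computed anew, that share one pattern of such changes with it. In the steps of one class the same bonds change and the same ones share an atom; the members have at most 10 non-hydrogen atoms.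

What is the starting molecule? It is `C=CC(=O)[CH:6]([NH2:4])[CH:7]=C`, an open-chain ketone with no formal charge on any atom, and with a vinyl group on one side of its carbonyl carbon and the carbon C6 on the other. What sits on C6? Four partners do: the carbonyl carbon, the hydrogen H6, the nitrogen N4 of an amino group, and C7, the inner carbon of a second vinyl group. C7 carries one hydrogen of its own and a double bond to a methylene end. Where does H6 end up? C6-H6 breaks and C7-H6 forms, and C6-C7 breaks in the same step. And the nitrogen? C6-N4 rises to a double bond. At the saddle point, C6, C7 and H6 form a three-membered ring, and N4 lies outside it. How many molecules come out? Two do. One is `C=[CH2:7]`, ethene, in which C7 now bears the former H6. The other is `C=CC(=O)[C-:6]=[NH2+:4]`, in which C6 bears a formal negative charge and N4, with its two hydrogens, a formal positive charge.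

Geometries from B3LYP-D3(BJ)/def2-SVP; on them electronic energies in the gas phase, barriers from the minimum at the reactant end of the path. 68.4 kcal/mol at B3LYP/def2-SVP, 68.5 kcal/mol at B3LYP-D3(BJ)/def2-SVP: this step's barrier moves by +0.1 kcal/mol between the two. That move has a median of 0.0 kcal/mol in its class (94 steps computed alike) and runs from -0.5 kcal/mol to +0.4 kcal/mol in eight of ten: this step lies inside that span. The class's median move is small, 0.0 kcal/mol, so it is the allowance that counts; for a next step of this class computed alike, add the class's median to its barrier at B3LYP/def2-SVP and allow 0.5 kcal/mol either way for the barrier at B3LYP-D3(BJ)/def2-SVP: the sum lay that near in eight of ten or more of the steps counted. Taken as it is, this step's barrier at B3LYP/def2-SVP misses the one at B3LYP-D3(BJ)/def2-SVP by 0.1 kcal/mol; the sum with the median, 68.4 kcal/mol, is 0.1 kcal/mol off, within the allowance. This step is itself among the 94 steps counted.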